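`O=[C:9](O)[OH:3].C/[CH:7]=[C:8](\C)N`

A ring of four reacting atoms was the forecaster's first thought, and it expected such an arrangement to make the step costly. The forecaster reasoned that the amino group on C8 would push electron density toward C7 and would steady positive charge growing on C8. From that it expected the new carbon-carbon bond to run ahead of the oxygen transfer, with the bond from C9 to its hydroxyl oxygen stretched and the bond from that oxygen to C8 still long. The forecaster thought that the carbonyl carbon would be a weak electrophile, since its hydroxyl groups should feed electron density into it. It reasoned that separated charge would find poor support in the gas phase, so the barrier should stay large. The forecaster pictured the carbon-carbon bond as partly made and the leaving oxygen as beginning to migrate. It concluded that the transition state would be central.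

What has to be known before any of this can be weighed? To begin with, who is who: partner A is `O=[C:9](O)[OH:3]`, which bears O3 and C9, and partner B is `C/[CH:7]=[C:8](\C)N`, which bears C7 and C8. As drawn, the whole step is `O=[C:9](O)[OH:3].C/[CH:7]=[C:8](\C)N>>C[C@@H:7]([C:9](=O)O)[C@@:8](C)(N)[OH:3]`. C7-C9 forms, C8-O3 forms, and C9-O3 breaks, while C8-C7 drops to a single bond. The reacting atoms close a ring of four atoms at the transition state.

Is the stationary point a genuine saddle? The optimised structure has a single imaginary frequency of 365i cm-1. Which bonds move in that mode? Of the stretching of the three forming and breaking bonds in the imaginary mode, C8-O3 makes up 52%, and of the stretching of the three forming and breaking bonds in the imaginary mode, C9-O3 makes up 45%. For the carbon-carbon bond, of the stretching of the three forming and breaking bonds in the imaginary mode, C7-C9 makes up 3%.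

How close have C7 and C9 come? The saddle point shows C7-C9 at 1.59 Å at the transition state, to be set beside C7-C9 at 1.52 Å at the product end of the path. The blind forecast of 2.05 Å for C7-C9 at the transition state came out 0.46 Å too long.

How much has the oxygen let go of its carbon? The path starts with C9-O3 at 1.34 Å at the reactant end of the path, and the calculation finds C9-O3 at 1.65 Å at the transition state. On this distance, the forecast of 1.75 Å for C9-O3 came out 0.10 Å too long, which counts as a hit. The remaining contact of the ring is C8-O3 at 2.14 Å, against C8-O3 at 1.44 Å at the product end of the path.

Lengths alone do not tell how much bonding there is, so a measure is needed; the bond orders are of Wiberg's kind, in the IAO basis and the charges are IAO charges, at B3LYP-D3(BJ)/def2-SVP. By that measure the ring holds C7-C9 with a bond order of 0.83 at the transition state, C9-O3 with a bond order of 0.59 and C8-O3 with a bond order of 0.22. The former double bond appears as C8-C7 with a bond order of 1.02. Put as progress, C7-C9 has made 87% of its change in bond order, while C9-O3 has made 45% of its change in bond order. For the oxygen's new bond, C8-O3 has made 24% of its change in bond order. What does that amount to for the saddle point as a whole? On average the three forming and breaking bonds stand at 52% of their change in bond order. Regarding its place along the path, the blind forecast that the transition state would be central holds: the saddle point is central.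

Where does the charge sit meanwhile? The oxygen carries -0.47 e on O3 at the reactant end of the path and -0.65 e on O3 at the transition state. The carbon bearing the amino group has 0.12 e on C8 at the reactant end of the path and 0.33 e on C8 at the transition state.

Which way do the frontier orbitals pair up? The gap from the HOMO of partner A to the LUMO of partner B at B3LYP-D3(BJ)/def2-SVP, 9.3 eV, is larger than the gap from the HOMO of partner B to the LUMO of partner A at B3LYP-D3(BJ)/def2-SVP, 6.1 eV.

Only the height is left, and a height needs a convention: what follows is electronic energy at ωB97M-V/def2-TZVP on geometries from B3LYP-D3(BJ)/def2-SVP in the gas phase wherever nothing else is named, with each barrier counted from the separated molecules. Does the choice of functional matter? One functional yields a barrier of 32.3 kcal/mol in electronic energy above the separated molecules at M06-2X/def2-TZVP//B3LYP-D3(BJ)/def2-SVP in the gas phase. The geometry's own method yields a barrier of 27.8 kcal/mol in electronic energy above the separated molecules at B3LYP-D3(BJ)/def2-SVP in the gas phase. The reference value is a barrier of 28.8 kcal/mol in electronic energy above the separated molecules at ωB97M-V/def2-TZVP//B3LYP-D3(BJ)/def2-SVP in the gas phase. Against that figure, the blind forecast of 42.0 kcal/mol for the barrier in electronic energy above the separated molecules at ωB97M-V/def2-TZVP//B3LYP-D3(BJ)/def2-SVP in the gas phase came out 13.2 kcal/mol too high.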